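Two bonds have to be made in `[CH:2]#[N+:6][O-:9].CC(C)(C)C(=O)[CH:8]=[CH2:4]>>CC(C)(C)C(=O)[C@@H:8]1[CH:2]=[N:6][O:9][CH2:4]1`: C2-C8 and O9-C4. No bond is broken outright as drawn; the remaining changes lie inside bonds that persist into the product. One partner, `[CH:2]#[N+:6][O-:9]`, is the parent nitrile oxide. Its three heavy atoms form a chain: C2 carries one hydrogen and a triple bond to N6, and N6 is joined to O9. N6 bears a formal positive charge and O9 a formal negative charge. The other partner, `[CH2:4]=[CH:8]C(=O)C(C)(C)C`, is a vinyl ketone. C8 and C4 are joined by a double bond, C4 is the methylene end, and C8 holds one hydrogen and the carbonyl carbon of the ketone, whose other side carries a tert-butyl group.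

The two ends of the chain are the atoms that take up the alkene carbons. C2 bonds to C8, the carbon bearing the ketone group, and O9 bonds to C4, the methylene end. The product is `CC(C)(C)C(=O)[C@@H:8]1[CH:2]=[N:6][O:9][CH2:4]1`, and its five-membered ring can be walked atom by atom: C8 is bonded to C2, C2 to N6, N6 to O9, O9 to C4, and C4 back to C8. C2-N6 is drawn as a triple bond in the reactant and as a double bond in the product. C8-C4 drops to a single bond. N6-O9 is drawn single on both sides, and the formal charges on N6 and O9 are gone from the product. C2 keeps its hydrogen and C4 keeps its two. The carbonyl and the tert-butyl group stand unchanged on C8, which is now a stereocentre in the ring.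

Both new bonds are made in the same step. At its transition state the reacting atoms form a ring of five atoms, and the ketone's carbonyl group is s-cis to the reacting C8-C4 double bond. How high is the barrier to this saddle point?

No structure was relaxed in a solvent: each number there rests on single points at the gas-phase geometries and is set against the gas phase; energies are electronic, at B3LYP-D3(BJ)/def2-SVP, the barrier counted from the complex of the two partners; 0.5 kcal/mol or less counts as about the same. For this step the calculation gives a barrier of 17.1 kcal/mol in the gas phase. The conductor-like model lowers the barrier by 1.3 kcal/mol in acetonitrile and lowers it by 0.6 kcal/mol in toluene. SMD lowers the barrier by 2.3 kcal/mol in acetonitrile and lowers it by 0.9 kcal/mol in toluene. The two continuum models part most for acetonitrile: SMD gives a barrier 1.0 kcal/mol lower than the conductor-like model. The charges are IAO charges. The labelled atoms are C2, N6 and O9 of the nitrile oxide and C8 and C4 of the vinyl group, and at them C2-C8 and O9-C4 form while C2-N6 and C8-C4 each lose one bond as drawn. Signs aside, the labelled atoms bear 0.24 e less charge at the transition state than at the reactant end of the path. In every 100 of the 7,221 steps computed alike whose labelled atoms bear over 0.10 e less charge, signs aside, at the transition state, acetonitrile in the conductor-like model lowers the barrier in 31, raises it in 32 and leaves it about the same in 37: this step belongs to the 31 with the lower barrier; in SMD acetonitrile lowers this step's barrier.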